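The structures come first: `C[S@+:1]([CH2-:2])[CH2:3][CH2:8]c1cccc(F)c1>>C[S:1][CH3:2].Fc1cccc([CH:8]=[CH2:3])c1`. The forecaster reasoned that the ylide carbon C2 was a strong base. It reasoned that the benzylic hydrogen H8 was relatively acidic. The forecaster argued that the sulfonium centre should be a good leaving group because its departure would neutralise charge at both ends. Against these points it expected a cost for the cyclic arrangement of the five atoms. The forecaster concluded that the net barrier should stay below that of a simple uncatalysed elimination. And where on the path should the saddle point lie? The forecaster reasoned that the step should release a great deal of enthalpy because a molecule with separated charges would give two closed-shell neutral molecules and a new conjugated alkene. It inferred that the transition state should lie early. It pictured C3-S1 only somewhat stretched beyond its normal length. It pictured H8-C2 still long.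

What can be taken from the drawing alone, before any of this is tested? S1 carries a methyl group, the methylene C2 and the chain through C3. C8 carries H8 and the ring with its fluorine. From left to right, H8-C2 forms, H8-C8 breaks, C3-S1 breaks, and C8-C3 rises to a double bond. The step drawn here, read from left to right, is an alpha',beta elimination of a free sulfonium ylide over five centres, the ylide carbon taking the beta hydrogen, giving an alkene and a sulfide.

How high is the climb, and on what scale is it counted? Energies are given in enthalpy at ωB97M-V/def2-TZVP//B3LYP-D3(BJ)/def2-SVP in the gas phase, unless something else is named, and a barrier is counted from the reactant at its lowest located minimum. The calculation gives a barrier in enthalpy above the reactant at its lowest located minimum at ωB97M-V/def2-TZVP//B3LYP-D3(BJ)/def2-SVP in the gas phase that comes to 14.1 kcal/mol. The blind forecast of 19.0 kcal/mol for the barrier in enthalpy above the reactant at its lowest located minimum at ωB97M-V/def2-TZVP//B3LYP-D3(BJ)/def2-SVP in the gas phase came out 4.9 kcal/mol too high. What separates the two ends of the step? Between them stands a reaction energy in enthalpy between the separate, relaxed molecules of the two sides at ωB97M-V/def2-TZVP//B3LYP-D3(BJ)/def2-SVP in the gas phase that comes to -29.3 kcal/mol.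

Energies say nothing yet about the shape of the saddle point, so each changing bond has to be examined in turn. What has happened to the bond that holds the sulfur? The path starts with a C3-S1 distance of 1.86 Å at the reactant end of the path, and the optimised saddle point has a C3-S1 distance of 2.23 Å at the transition state. The forecast of 2.15 Å for C3-S1 came out 0.08 Å too short, which counts as a hit.

The hydrogen is the other moving part, and it needs two distances. On the side it leaves, the path starts with an H8-C8 distance of 1.10 Å at the reactant end of the path, and the saddle point has an H8-C8 distance of 1.25 Å at the transition state. On the side it reaches, the path ends with an H8-C2 distance of 1.10 Å at the product end of the path, and the saddle point has an H8-C2 distance of 1.65 Å at the transition state. The forecast of 1.50 Å for H8-C2 came out 0.15 Å too short.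

Distances leave open how the electrons are shared, and that has to be asked separately. By bond order is meant the Wiberg bond order in the IAO basis, by charge the IAO charge, at B3LYP-D3(BJ)/def2-SVP. The drawing puts a formal plus charge on S1 and a formal minus charge on C2. What do these two atoms carry in the calculation? The path starts with a charge of 0.74 e on S1 at the reactant end of the path and a charge of -0.83 e on C2. The saddle point has a charge of 0.52 e on S1 at the transition state and a charge of -0.65 e on C2.

How much of each bond is present at that point? The calculation finds H8-C2 with a bond order of 0.30, H8-C8 with a bond order of 0.63 and C3-S1 with a bond order of 0.50. The link between the two carbons of the coming alkene stands as C8-C3 with a bond order of 1.21.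

A bond order alone says little until it is measured against both ends of the path. On that measure, H8-C2 has covered 31% of the way to its product bond order. For the bond being given up by the benzylic carbon, H8-C8 has covered 32% of the way to its product bond order. For the bond to sulfur, C3-S1 has covered 41% of the way to its product bond order. The two bonds of the moving hydrogen can be compared directly: at the transition state, H8-C8 and H8-C2 are about equally far along. The path as a whole comes with a synchronicity of 0.91 at the transition state. The three forming and breaking bonds have made 35% of their change in bond order on average at the transition state. Where, then, does the saddle point lie along the path? The blind forecast that the transition state would be early holds: the saddle point is early.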